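Start with the groups at the reacting atoms as drawn in `COC(=O)[C:7]1=[CH:9][C@H:5]2C[C@@](C)(OC)[C@@H:2]1[O:6][C:3]2=O>>COC(=O)[C:7]1=[CH:2][C@](C)(OC)C[CH:5]=[CH:9]1.O=[C:3]=[O:6]`: you find the methyl ester group on C7, and the methyl and methoxy groups on the ring carbon next to C2. As drawn, from left to right, this step is a retro-Diels-Alder loss of carbon dioxide from the bicyclic adduct of a 2-pyrone and an alkene. What does the left side hold? It holds one molecule, built on a six-membered carbon ring with one ring double bond, and a lactone bridge of one oxygen and one carbonyl carbon spans that ring. Look at the two ends of the bridge. C2 bears one hydrogen and is bonded to O6, while C5 bears one hydrogen and is bonded to C3, the carbon of the lactone carbonyl group. C5 also has a ring methylene group as a neighbour, and C9, on its other side, is double-bonded to C7. And the right side? You see two molecules: carbon dioxide, which holds C3 and O6, and a six-membered carbon ring with two double bonds joined through one single bond. Which bonds are gone? There are two: C5-C3 breaks and C2-O6 breaks. Which are new? Between atoms that stood apart on the left, no bond forms. C5-C9 rises to a double bond, C7-C2 rises to a double bond, and C9-C7 drops to a single bond. O6-C3 rises to a double bond as well. In the diene, the ester group stands on C7, an inner carbon, and the carbon with the methyl and methoxy groups stands next to C2, an end carbon. Electronic energies in the gas phase are used throughout; one set of geometries, optimised at B3LYP-D3(BJ)/def2-SVP, serves both levels; each reaction energy is taken between the separate, relaxed molecules of the two sides. For this step the calculation gives a reaction energy of -1.5 kcal/mol at B3LYP-D3(BJ)/def2-SVP and of -1.1 kcal/mol at ωB97M-V/def2-TZVP; that is a shift of +0.4 kcal/mol. Over 384 counted steps of this class, the shift has its median at +1.5 kcal/mol; +0.7 kcal/mol to +2.7 kcal/mol holds eight of ten; among those counted, this step lies under that span. On a further step of the class, add 1.5 kcal/mol to its reaction energy at B3LYP-D3(BJ)/def2-SVP to estimate the one at ωB97M-V/def2-TZVP, allowing 1.2 kcal/mol, that span's farthest reach from its median; the margin is on the shift between the two levels alone, not on how accurate either level is. Applied to this step, the rule turns -1.5 kcal/mol into 0.0 kcal/mol (plus 1.5 kcal/mol); the value computed at ωB97M-V/def2-TZVP is -1.1 kcal/mol, a gap of 1.1 kcal/mol, inside the margin; a step beyond the span's end nearer the median can still lie inside the margin, which is the span's longer side.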